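`c1cc2c(cc[cH:7][c:4]2[c:8](-[c:1]2[n:9](c(c(C#N)c([n:6]2)-c2ccccc2)=O)[CH2:2]C(O)=O)[cH:3]1)Br`

The groups that flank the bond C8-C1 set the terms of this case, and they belong to a bromonaphthalene unit and a pyrimidinone ring, drawn here: `c1cc2c(cc[cH:7][c:4]2[c:8](-[c:1]2[n:9](c(c(C#N)c([n:6]2)-c2ccccc2)=O)[CH2:2]C(O)=O)[cH:3]1)Br`. Next to the axis, C4 belongs to a fused ring, C3 bears a hydrogen, N9 bears a methylene carbon and N6 is bare. The pyrimidinone also carries a phenyl ring, a cyano group and a ring carbonyl, and the methylene carbon on N9 holds a carboxylic acid. What happens here is a biaryl-type turn through the plane. The end form is drawn like the start, and no bond forms or breaks along the way. The origin of the energies and structures is OrbMol v2, a neural network potential. The drawing leaves several questions open. How far from a common plane do the rings stand at rest, and how far into it do they come at the top of the path? Which atoms meet as the rings pass, and how near do they get? Does the hinge itself give way? What does the passage cost in energy?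

The shape answers first. The angle between the two ring planes reads 3° at the saddle point, against about 85° at the start and about 80° at the end. The dihedral angle C4-C8-C1-N9 is 178° at the saddle. In the flat form C4 lines up with N6, and C3 with N9. H7 sits on the bromine-bearing ring of the naphthalene unit. Where C4 passes N6, the nearest approach is H7···N6 at 2.06 Å. H3 sits on C3, and H2 on the methylene carbon at N9. At the saddle point, where C3 meets N9, H3···H2 is down to 1.82 Å. The hinge has its own readings. C8-C1 reads 1.51 Å in the transition structure, against 1.49 Å at the start and 1.49 Å at the end, and the angle C3-C8-C1 reads 122° at the transition state, against 119° at the start and 119° at the end. The potential approximates ωB97M-V in def2-TZVPD.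

The energies answer the last question. The zero is the first minimum, with gas-phase electronic energy. The passage carries a barrier of 19.3 kcal/mol. The barrier comes from a single starting conformer. The end minus the start is 0.4 kcal/mol, too little to call one the lower. Everything above belongs to the passage with C4 beside N6. A second flat form, C4 beside N9, was left out.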